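The forecaster had the structures of the two molecules, the bonds that change, the level of theory and the medium. It had no number from the calculation. The reaction as drawn is `C[N-:2][N+:9]#[C:6]c1ccc(F)cc1.C/[CH:5]=[CH:3]\C=O>>C[N:2]1[N:9]=[C:6](c2ccc(F)cc2)[C@@H:5](C)[C@H:3]1C=O`.

As drawn, from left to right, this step is a 1,3-dipolar cycloaddition of a nitrile imine to an alkene.

What do the structures show? Partner A is `C[N-:2][N+:9]#[C:6]c1ccc(F)cc1`, which bears N2, C6 and N9, and partner B is `C/[CH:5]=[CH:3]\C=O`, which bears C3 and C5. Two bonds form, C6-C5 and N2-C3, and the product holds a ring of five atoms: N2, N9, C6, C5 and C3. A methyl group stands on N2 and another on C5. The fluorophenyl ring stands on C6, and the aldehyde group stands on C3.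

What did the forecaster make of these structures? It reasoned that the aldehyde group would withdraw electron density from the double bond. C5 should then be the electrophilic end of that bond. The forecaster reasoned that C6 would be the nucleophilic end of partner A. N2 was thought to be the less nucleophilic end. The pairing of the best ends should make C6-C5 the more advanced bond. N2-C3 should stay long at the transition state. The forecaster thought the methyl group on C5 would add some cost at C6-C5, and it thought the aldehyde group would bring the barrier down. It judged partner A to be a reactive dipole. The forecaster expected an early transition state, and it expected a barrier counted from the complex of the two partners.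

What does the transition state look like? There the reacting atoms form a ring of five atoms, and the path is s-trans: the non-reacting carbonyl group on C3 has its oxygen on the side of its bond to C3 away from the double bond C5-C3.

How long are the forming bonds at that point? The optimised structure has C6-C5 at 2.27 Å at the transition state. The forecast of 2.20 Å for C6-C5 proved 0.07 Å too short, which counts as a hit. The other forming bond comes out as N2-C3 at 2.49 Å. The forecast of 2.70 Å for N2-C3 proved 0.21 Å too long. Those distances compare with C6-C5 at 1.53 Å at the product end of the path and N2-C3 at 1.46 Å.

How far has the bonding changed by then? Bond orders are Wiberg bond orders in the IAO basis and charges are IAO charges, at B3LYP-D3(BJ)/def2-SVP. The bond order of C6-C5 at the transition state, 0.28, is larger than that of N2-C3, 0.16. Within the partners, the transition state shows a bond order of 1.98 for C6-N9 at the transition state, a bond order of 1.57 for C5-C3 and a bond order of 1.50 for N2-N9. C6-C5 has made 28% of its change in bond order, and N2-C3 has made 16% of its change in bond order. The two forming bonds have made 22% of their change in bond order on average. Along the path the bonds change in one stage. On the look of the transition state, the blind forecast that the transition state would be early holds: this is an early transition state.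

Which orbitals face each other across the two molecules? Partner A brings the HOMO of partner A at -5.9 eV at B3LYP-D3(BJ)/def2-SVP and the LUMO of partner A at -1.5 eV at B3LYP-D3(BJ)/def2-SVP. Partner B brings the HOMO of partner B at -6.9 eV at B3LYP-D3(BJ)/def2-SVP and the LUMO of partner B at -1.7 eV at B3LYP-D3(BJ)/def2-SVP. The gap from the HOMO of partner B to the LUMO of partner A at B3LYP-D3(BJ)/def2-SVP, 5.4 eV, is larger than the gap from the HOMO of partner A to the LUMO of partner B at B3LYP-D3(BJ)/def2-SVP, 4.2 eV.

Which way does charge pass? Partner A has given up 0.14 e of charge at the transition state, and partner B has taken up 0.14 e of charge at the transition state.

What does the passage over the saddle point cost? What follows is electronic energy at ωB97M-V/def2-TZVP on geometries from B3LYP-D3(BJ)/def2-SVP in the gas phase, with each barrier counted from the complex of the two partners, wherever nothing else is named. The climb begins with 9.7 kcal/mol of electronic energy to distort partner A into its transition-state shape at B3LYP-D3(BJ)/def2-SVP in the gas phase. Beside it stands 4.8 kcal/mol of electronic energy to distort partner B into its transition-state shape at B3LYP-D3(BJ)/def2-SVP in the gas phase. The two reshaped molecules then meet with an electronic interaction energy of -17.3 kcal/mol between the two distorted partners at the transition state at B3LYP-D3(BJ)/def2-SVP in the gas phase.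

Where does the step end, and how high is the pass on the way? The step as a whole comes with a reaction energy of -63.0 kcal/mol between the minima at the two ends of the path, in electronic energy at ωB97M-V/def2-TZVP//B3LYP-D3(BJ)/def2-SVP in the gas phase. The pass itself comes out as a 7.4 kcal/mol barrier above the complex of the two partners, in electronic energy at ωB97M-V/def2-TZVP//B3LYP-D3(BJ)/def2-SVP in the gas phase. The blind forecast of 9.5 kcal/mol for the barrier in electronic energy above the complex of the two partners at ωB97M-V/def2-TZVP//B3LYP-D3(BJ)/def2-SVP in the gas phase proved 2.1 kcal/mol too high.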